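Notes to self, starting at the reactant end of the path: two separate molecules, the diazo compound `CCC(=[N+]=[N-])C(=O)OC` and the alkyne `C#CSC`, and no bond has started to change yet. The step as drawn is `CC[C:9](C(=O)OC)=[N+:6]=[N-:8].CS[C:4]#[CH:3]>>CC[C@@:9]1(C(=O)OC)[N:6]=[N:8][CH:3]=[C:4]1SC`.

The step drawn here, read from left to right, is a 1,3-dipolar cycloaddition of a diazo compound to an alkyne.

Reading the labels on the left side: C9 carries the ethyl group and the ester group and is joined to N6, and N8 is the terminal nitrogen of the diazo unit. In the alkyne, C4 carries the methylthio group, C3 carries one hydrogen, and the two are joined by the triple bond. On the right side, the atoms C9, N6, N8, C3 and C4 make a five-membered ring. Going round it: C9 to N6, N6 to N8, N8 to C3, C3 to C4, C4 back to C9. C9 keeps its ethyl and ester groups, and C4 keeps the methylthio group.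

Two bonds form: C9-C4 and N8-C3. C9-N6 drops to a single bond. C4-C3 is drawn triple on the left and double on the right.

For bond orders in these notes, by bond order is meant the Wiberg bond order in the IAO basis, by charge the IAO charge. For energies, unless something else is named, an energy here is an electronic energy at B3LYP-D3(BJ)/def2-SVP in the gas phase and a barrier is counted from the complex of the two partners.

Now the two gaps to be closed, C9-C4 and N8-C3. 1% into the stretch of the path in which the bonds change, the electronic energy at B3LYP-D3(BJ)/def2-SVP in the gas phase stands at 9.6 kcal/mol above the complex of the two partners; C9-C4 is 2.66 Å long (bond order 0.05), N8-C3 is 2.53 Å long (0.06).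

The path runs in one stage.

How high is the barrier? The calculation gives a barrier of 17.7 kcal/mol in electronic energy above the complex of the two partners at B3LYP-D3(BJ)/def2-SVP in the gas phase. Right beside it stands a barrier of 20.2 kcal/mol in electronic energy above the complex of the two partners at ωB97M-V/def2-TZVP//B3LYP-D3(BJ)/def2-SVP in the gas phase.

Where does the transition state lie? The transition state lies at 35% of the stretch of the path in which the bonds change.

How far have the bond changes come there? Judged by how far the bond changes have come at the transition state, 27% on average (under 40% early, over 60% late), the transition state is early; the per cent of the stretch says where it lies on the way, which is another measure.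

The atoms to read at that point are again the pairs C9 and C4, N8 and C3. 35% into the stretch of the path in which the bonds change, the electronic energy at B3LYP-D3(BJ)/def2-SVP in the gas phase stands at 17.7 kcal/mol above the complex of the two partners; C9-C4 is 2.32 Å long (bond order 0.27), N8-C3 is 2.16 Å long (0.32).

The point at 35% of that stretch is not the path's end: its energy stands 61.2 kcal/mol above the minimum at the product end of the path. The step as a whole has a reaction energy of -43.5 kcal/mol in electronic energy between the minima at the two ends of the path at B3LYP-D3(BJ)/def2-SVP in the gas phase.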